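The nitrone `C=C/[CH:6]=[N+:8](/C)[O-:7]` carries a vinyl group on its carbon C6 and a methyl group on N8, and its oxygen O7 bears no substituent. The alkyne `FC(F)C[C:9]#[CH:4]` has a difluoroethyl chain on the internal carbon C9, while the terminal carbon C4 bears one hydrogen and nothing else. The two fluorines sit on the outer carbon of the chain, two bonds away from C9.

The ends of the C6, N8, O7 unit can meet the two ends of the triple bond in two ways, and each way closes a ring of five atoms. The substituted carbon at carbon path is drawn as `C=C/[CH:6]=[N+:8](/C)[O-:7].FC(F)C[C:9]#[CH:4]>>C=C[C@H:6]1[N:8](C)[O:7][CH:4]=[C:9]1CC(F)F`: C6-C9 forms and O7-C4 forms. The substituted carbon at oxygen path is drawn as `C=C/[CH:6]=[N+:8](/C)[O-:7].FC(F)C[C:9]#[CH:4]>>C=C[C@@H:6]1[N:8](C)[O:7][C:9](CC(F)F)=[CH:4]1`: C6-C4 forms and O7-C9 forms. On both drawings C6-N8 drops to a single bond, and the triple bond between C9 and C4 appears as a double bond in the ring. The chain ends up on the ring carbon bonded to C6 in the substituted carbon at carbon path, and on the ring carbon bonded to O7 in the substituted carbon at oxygen path.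

What would one expect from the structures alone? The forecaster reasoned that pairing C9 with C6 would bring the difluoroethyl chain and the vinyl group into the same region. It reasoned that pairing C4 with C6 would leave the chain beside the unsubstituted oxygen. The forecaster argued that the filled orbital of the nitrone would be largest on C6 (a mistake, since in a nitrone it is largest on the oxygen) and the empty orbital of the alkyne largest on C4. The forecaster judged that the fluorines would pull too mildly through the chain to reverse this. The forecaster inferred that C6 would bond to C4 and O7 to C9. The forecaster expected that the substituted carbon at oxygen path would have the lower barrier, and it guessed a size for the gap.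

The level is ωB97M-V/def2-TZVP//B3LYP-D3(BJ)/def2-SVP in the gas phase, the energies are given in electronic energy and a barrier is counted from the separated molecules, unless something else is named. The blind forecast that the substituted carbon at oxygen path would have the lower barrier holds: the barrier in electronic energy above the separated molecules at ωB97M-V/def2-TZVP//B3LYP-D3(BJ)/def2-SVP in the gas phase on the substituted carbon at oxygen path, 11.9 kcal/mol, is lower than that on the substituted carbon at carbon path, 13.4 kcal/mol. On the size of the gap, the blind forecast of 2.5 kcal/mol for the gap by which the substituted carbon at oxygen path would lie below the other, both barriers taken in electronic energy above the separated molecules at ωB97M-V/def2-TZVP//B3LYP-D3(BJ)/def2-SVP in the gas phase, came out 1.0 kcal/mol too large, which counts as a hit.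

The substituted carbon at oxygen path is favoured over the substituted carbon at carbon path, of the paths computed. In the calculation, the barrier in electronic energy above the separated molecules at ωB97M-V/def2-TZVP//B3LYP-D3(BJ)/def2-SVP in the gas phase of the substituted carbon at carbon path lies 1.5 kcal/mol above that of the substituted carbon at oxygen path.

Attention now turns to the transition states, where the reacting atoms of each path form a ring of five atoms. The bond orders are of Wiberg's kind, in the IAO basis, at B3LYP-D3(BJ)/def2-SVP. Taking the substituted carbon at oxygen path, C6-C4 stands at 36% of its change in bond order at the transition state of the substituted carbon at oxygen path, and O7-C9 stands at 30% of its change in bond order. On the other branch of the fork, C6-C9 stands at 32% of its change in bond order at the transition state of the substituted carbon at carbon path, and O7-C4 stands at 35% of its change in bond order. O7-C4 and C6-C9 are about equally far along at the transition state of the substituted carbon at carbon path. Seen across the pair, the transition state is early in both paths. For the two forming bonds as a set, the two paths are about the same in the mean share of their change in bond order that the two forming bonds have made and the synchronicity, all at the transition state.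

Turning from the saddle points to the drawn products, which differ in the ring carbon that holds the chain, the reaction energy in electronic energy between the separate, relaxed molecules of the two sides at ωB97M-V/def2-TZVP//B3LYP-D3(BJ)/def2-SVP in the gas phase on the substituted carbon at carbon path, -45.9 kcal/mol, is higher than that on the substituted carbon at oxygen path, -47.5 kcal/mol. The same two saddle points stand side by side once more in a final comparison, where the barrier in electronic energy above the separated molecules at B3LYP-D3(BJ)/def2-SVP in the gas phase on the substituted carbon at carbon path, 8.8 kcal/mol, is higher than that on the substituted carbon at oxygen path, 7.3 kcal/mol.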